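Let us start with the left side of `C/[C:8](C[C:6](=O)[NH:1]N)=[N:9]/O>>C[C:8]1([N:9](O)[NH:1]N)C[C:6]1=O`. We have an open chain: a methyl-bearing oxime carbon, a methylene group, then an acyl hydrazide whose carbonyl carbon holds the hydrazine nitrogen. On the right stands a three-membered ring ketone with a hydroxylated nitrogen chain on the ring carbon. C6-C8 forms, N1-N9 forms, N1-C6 breaks.

Atom by atom, the IAO charge, at B3LYP-D3(BJ)/def2-SVP, in e at the reactant end of the path, then at the transition state, then at the product end: C6 0.42, 0.35, 0.38; N1 -0.23, -0.08, -0.25; N9 -0.13, -0.03, -0.02; C8 0.17, 0.00, 0.06.

N1 is the hydrazide nitrogen that carries one hydrogen, placed between the carbonyl carbon and the terminal amino group, and of the three places it is at the transition state that N1 is most positive: by 0.15 e against the reactant end of the path, by 0.17 e against the product end. C8 is the oxime carbon, with its methyl group on one side and the methylene group on the other, and on the way to the transition state C8 has become more negative by 0.17 e: the largest such shift among the labelled atoms. Summed without regard to sign, the charge on the labelled atoms is smaller at the transition state than at either end of the path.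

The Wiberg bond orders (IAO basis, at B3LYP-D3(BJ)/def2-SVP) of the bonds that change, again at the reactant end of the path, the transition state and the product end: C6-C8 0.01, 0.59, 0.92; N1-N9 0.00, 0.61, 0.95; N1-C6 1.22, 0.76, 0.01; C8-N9 1.83, 1.10, 0.99.

Over the bonds that form or break (C6-C8, N1-N9 and N1-C6), and not over those that only change their order, the synchronicity at the transition state comes to 0.84; at 1 all of them would have gone through the same share of their change in bond order. The reacting atoms at the transition state form a ring of four atoms, and in that ring N1 and C8 each sit at the meeting point of two changing bonds. Added up over the changing bonds that end at one atom, the Wiberg orders at the reactant end of the path, at the transition state and at the product end come to: N1 (N1-N9 and N1-C6): 1.22, 1.37, 0.96, highest at the transition state; C8 (C6-C8 and C8-N9): 1.84, 1.69, 1.91, lowest at the transition state. Highest at the transition state, by 0.10 or more against both ends, in 97, neither highest nor lowest by that much in 2, lowest in 1: that is how the sum of the orders of an atom's changing bonds stands in every 100 labelled nitrogen and oxygen atoms, in the steps computed for this set as this one was, that have two or more such bonds and are more positive at the transition state than at either end of the path; N1 is among the 97 with the highest sum at the transition state.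

What does the passage through this ring of C6, N1, N9 and C8 cost? For this step we get a barrier of 99.8 kcal/mol in electronic energy above the minimum at the reactant end of the path at ωB97M-V/def2-TZVP//B3LYP-D3(BJ)/def2-SVP in the gas phase.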